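Start with what sits on the reacting atoms. In the dipole `Cl[C:4]#[N+:8][O-:5]`, C4 carries a chlorine and is joined through N8 to the terminal oxygen O5. In the alkene `COC(=O)[C:3](CO)=[CH2:9]`, C3 carries a methyl ester group and a hydroxymethyl group, while C9 is a plain methylene end. The bonds C4-C3 and O5-C9 form, and the product `COC(=O)[C@@:3]1(CO)[C:4](Cl)=[N:8][O:5][CH2:9]1` holds a ring of five atoms in which C3 bears four carbon neighbours.

The forecaster reasoned that the chlorine would make the dipole an electrophilic partner and that the ester would make the alkene poor in electrons. It reasoned that the two partners should therefore be poorly matched. The forecaster argued that building a quaternary centre at C3 would add to the cost, and that the ester would have to twist out of conjugation. The climb was expected to come out a little above that of a simple monosubstituted alkene. For the reaction energy, the forecaster thought that trading pi bonds for two sigma bonds should release much energy, and that the lost conjugation at C3 would take some of it back.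

A convention comes before any energy: energies are given in electronic energy at ωB97M-V/def2-TZVP//B3LYP-D3(BJ)/def2-SVP in the gas phase, unless something else is named, and a barrier is counted from the separated molecules. For this saddle point, in which the ester carbonyl group is s-trans to the reacting double bond, the calculation finds a barrier of 7.1 kcal/mol in electronic energy above the separated molecules at ωB97M-V/def2-TZVP//B3LYP-D3(BJ)/def2-SVP in the gas phase. On the height of the climb, the blind forecast of 12.5 kcal/mol for the barrier in electronic energy above the separated molecules at ωB97M-V/def2-TZVP//B3LYP-D3(BJ)/def2-SVP in the gas phase came out 5.4 kcal/mol too high. The product side comes with a -56.8 kcal/mol reaction energy in electronic energy between the separate, relaxed molecules of the two sides at ωB97M-V/def2-TZVP//B3LYP-D3(BJ)/def2-SVP in the gas phase. The blind forecast of -44.0 kcal/mol for the reaction energy in electronic energy between the separate, relaxed molecules of the two sides at ωB97M-V/def2-TZVP//B3LYP-D3(BJ)/def2-SVP in the gas phase came out 12.8 kcal/mol too high.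

Where does the count start? The two partners can meet in a complex on the way, and from that starting point the same saddle point shows a barrier of 12.7 kcal/mol in electronic energy above the complex of the two partners at ωB97M-V/def2-TZVP//B3LYP-D3(BJ)/def2-SVP in the gas phase.

The other thing to vary is the level of theory on fixed geometries: keeping the structures of the saddle point and of the minima on both sides as B3LYP-D3(BJ)/def2-SVP gave them, the barrier in electronic energy above the separated molecules in the gas phase is 1.4 kcal/mol at B3LYP-D3(BJ)/def2-SVP, 10.4 kcal/mol at M06-2X/def2-TZVP, 2.0 kcal/mol at PBE0-D3(BJ)/def2-SVP, 10.4 kcal/mol at ωB97X-D/def2-TZVP and 7.1 kcal/mol at ωB97M-V/def2-TZVP. Against the level of the geometry itself, going from B3LYP-D3(BJ)/def2-SVP to M06-2X/def2-TZVP//B3LYP-D3(BJ)/def2-SVP, in electronic energy in the gas phase, raises the barrier, counted from the separated molecules, by 9.0 kcal/mol. Likewise, going from B3LYP-D3(BJ)/def2-SVP to ωB97X-D/def2-TZVP//B3LYP-D3(BJ)/def2-SVP, in electronic energy in the gas phase, raises the barrier, counted from the separated molecules, by 9.0 kcal/mol. Finally, going from B3LYP-D3(BJ)/def2-SVP to PBE0-D3(BJ)/def2-SVP//B3LYP-D3(BJ)/def2-SVP, in electronic energy in the gas phase, moves the barrier, counted from the separated molecules, by 0.5 kcal/mol, which counts as about the same.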